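`C[C:8](=[O:5])[C:4](c1ccncc1)=[C:2]=[O:9].C[C:1]#[C:7]C`

Two bonds have to be made, O5-C1 and C2-C7, in the reaction `C[C:8](=[O:5])[C:4](c1ccncc1)=[C:2]=[O:9].C[C:1]#[C:7]C>>C[c:8]1[o:5][c:1](C)[c:7](C)[c:2](=[O:9])[c:4]1-c1ccncc1`. No bond has to break outright; the remaining work is a reshuffling of double and triple bonds among atoms that are already joined. Start with the ketene partner, `C[C:8](=[O:5])[C:4](=[C:2]=[O:9])c1ccncc1`. Its central carbon is C4, which carries three groups: the pyridine ring, the acetyl carbon C8, and C2. C4 and C2 share a double bond, and C2 has a second double bond to O9. C8 bears a methyl group and is double-bonded to O5. The other partner, `C[C:1]#[C:7]C`, is a small alkyne: C1 and C7 share a triple bond, and each carries one methyl group. Neither partner has a formal charge as drawn.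

As a bench chemist, I count atoms along the chain. O5, C8, C4 and C2 make a run of four atoms, with O5 and C2 at its ends. The alkyne supplies two atoms, C1 and C7. Joining O5 to C1 and C2 to C7 closes a loop, so the product `C[c:1]1[o:5][c:8](C)[c:4](-c2ccncc2)[c:2](=[O:9])[c:7]1C` has a six-membered ring, made up of O5, C1, C7, C2, C4 and C8. Now go around that ring and do the bookkeeping. O5-C8 drops to a single bond, and O5 is the ring oxygen in the product. C8-C4 rises to a double bond. C4-C2 drops to a single bond. C1-C7 drops from a triple bond to a double bond. C2 carries O9 by a double bond on both sides of the arrow. The pyridine ring stays on C4 and has no bond to make as drawn. All of these changes belong to the same step, with one saddle point on the way to the product.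

How high is that saddle point?

Each number in a solvent rests on single points at the gas-phase geometries, in electronic energy at B3LYP-D3(BJ)/def2-SVP, and is set against the gas phase; the barrier is counted from the complex of the two partners; up to 0.5 kcal/mol counts as about the same. For this step, the calculation finds a barrier of 21.1 kcal/mol in the gas phase. C1, C7 and C8 each keep their methyl group in the product. For acetonitrile, the conductor-like model raises the barrier by 0.2 kcal/mol; SMD raises it by 0.5 kcal/mol: both count as about the same as in the gas phase. For toluene, the conductor-like model raises the barrier by 0.1 kcal/mol; SMD lowers it by 0.1 kcal/mol: both count as about the same as in the gas phase. In the conductor-like model the barrier comes out about the same in acetonitrile and in toluene: 0.1 kcal/mol apart. By charge is meant the IAO charge. The labelled atoms are the acetyl atoms C8 and O5, the ketene atoms C4, C2 and O9, and the alkyne atoms C1 and C7, and the bonds that change at them are O5-C1, C2-C7, C8-C4, O5-C8, C4-C2, C1-C7 and C2-O9. Signs aside, the labelled atoms bear about as much charge at the transition state as at the reactant end of the path. In every 100 steps computed alike whose labelled atoms bear about as much charge, signs aside, at the transition state, acetonitrile in the conductor-like model lowers the barrier in 46, raises it in 18 and leaves it about the same in 36: this step belongs to the 36 with about the same barrier; in SMD acetonitrile leaves this step's barrier about the same.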